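Bonds to make and break in `C[CH2:1]\[CH:2]=[CH:3]/[CH:8]=[CH:10]\[CH:4]=[CH:7]\c1ccccc1>>C\[CH:1]=[CH:2]/[CH:3]=[CH:8]\[CH:10]=[CH:4]/[CH2:7]c1ccccc1`: H1-C1 breaks, H1-C7 forms. Note to self: the labels do not run in chain order. Walking from the methyl end, the carbon chain reads C1, C2, C3, C8, C10, C4, C7, seven carbons in all, and the phenyl ring hangs on C7. In the reactant C1 carries two hydrogens, H1 among them, and C7 carries one. In the product C1 carries one and C7 carries two, the former H1 now among those. The drawn double bonds move over by one position along the chain. C2-C3 drops to a single bond, and so do C8-C10 and C4-C7. C1-C2 rises to a double bond, as do C3-C8 and C10-C4.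

As drawn, from left to right, this step is a [1,7]-sigmatropic hydrogen shift.

The saddle point and the minima on both sides were optimised at B3LYP-D3(BJ)/def2-SVP, and each other level below is a single point on those same structures. Open points: how high is the barrier for carrying H1 from C1 to C7, how far does that number differ from level to level, and what does the reaction energy look like across the same levels?

Unless something else is named, an energy here is an electronic energy at B3LYP-D3(BJ)/def2-SVP in the gas phase, and a barrier is counted from the reactant at its lowest located minimum. For the transfer of H1, the level of the structures themselves shows a barrier in electronic energy above the reactant at its lowest located minimum at B3LYP-D3(BJ)/def2-SVP in the gas phase that comes to 24.6 kcal/mol. A single point with a new basis set gives a barrier in electronic energy above the reactant at its lowest located minimum at B3LYP-D3(BJ)/def2-TZVP//B3LYP-D3(BJ)/def2-SVP in the gas phase that comes to 26.4 kcal/mol. Switching functional and basis set, the next single point comes out with a barrier in electronic energy above the reactant at its lowest located minimum at M06-2X/6-31G(d)//B3LYP-D3(BJ)/def2-SVP in the gas phase that comes to 27.3 kcal/mol. The remaining single point, on yet another functional, shows a barrier in electronic energy above the reactant at its lowest located minimum at ωB97X-D/def2-TZVP//B3LYP-D3(BJ)/def2-SVP in the gas phase that comes to 27.2 kcal/mol.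

Now the reaction energies, level by level and in the same order. For the chain with H1 moved to C7, the level of the structures shows a 5.0 kcal/mol reaction energy in electronic energy between the separate, relaxed molecules of the two sides at B3LYP-D3(BJ)/def2-SVP in the gas phase. The single point with the new basis set shows a 4.8 kcal/mol reaction energy in electronic energy between the separate, relaxed molecules of the two sides at B3LYP-D3(BJ)/def2-TZVP//B3LYP-D3(BJ)/def2-SVP in the gas phase. The other two single points show a 4.1 kcal/mol reaction energy in electronic energy between the separate, relaxed molecules of the two sides at M06-2X/6-31G(d)//B3LYP-D3(BJ)/def2-SVP in the gas phase and a 3.3 kcal/mol reaction energy in electronic energy between the separate, relaxed molecules of the two sides at ωB97X-D/def2-TZVP//B3LYP-D3(BJ)/def2-SVP in the gas phase.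

Back to the barrier, with each single point set against the level of the structures, in the order used above. For the new basis set, going from B3LYP-D3(BJ)/def2-SVP to B3LYP-D3(BJ)/def2-TZVP//B3LYP-D3(BJ)/def2-SVP, in electronic energy in the gas phase, raises the barrier, counted from the reactant at its lowest located minimum, by 1.8 kcal/mol. For the next single point, going from B3LYP-D3(BJ)/def2-SVP to M06-2X/6-31G(d)//B3LYP-D3(BJ)/def2-SVP, in electronic energy in the gas phase, raises the barrier, counted from the reactant at its lowest located minimum, by 2.7 kcal/mol. And for the remaining one, going from B3LYP-D3(BJ)/def2-SVP to ωB97X-D/def2-TZVP//B3LYP-D3(BJ)/def2-SVP, in electronic energy in the gas phase, raises the barrier, counted from the reactant at its lowest located minimum, by 2.5 kcal/mol.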